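I start with what is drawn: `CC[C:4]([CH:3]=[CH2:1])=[CH2:9].C[C:7](C)=[CH:6][N+](=O)[O-]>>CC[C:4]1=[CH:3][CH2:1][C:7](C)(C)[C@H:6]([N+](=O)[O-])[CH2:9]1`. C4 carries the ethyl group and stands between C3 and C9. C1 and C9 are the two methylene ends of `C=CC(=C)CC`. In `C[C:7](C)=[CH:6][N+](=O)[O-]`, C7 carries two methyl groups, and C6 carries the nitro group and one hydrogen.

Now I pair the ends. In the product C1 is joined to C7 and C9 to C6, so a six-membered ring closes through C1, C3, C4, C9, C6 and C7. Two bonds form: C1-C7 and C9-C6. C3-C4 rises to a double bond. C1-C3 and C4-C9 each drop to a single bond, and so does C7-C6. As drawn, from left to right, this step is a Diels-Alder reaction.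

At the saddle point the reacting atoms form a ring of six atoms, and the shape is endo, with nitro as the reference group. That saddle point and the minima on both sides were optimised at B3LYP-D3(BJ)/def2-SVP. Every other level here is a single point on those geometries.

How high is the saddle point? What does the reaction energy come to? And how far do these numbers differ from level to level? I take the levels one at a time.

Unless the sentence names something else, read every energy as electronic energy at B3LYP-D3(BJ)/def2-SVP in the gas phase and every barrier as measured from the separated molecules. The calculation gives a barrier of 13.9 kcal/mol above the separated molecules, in electronic energy at B3LYP-D3(BJ)/def2-SVP in the gas phase. The whole step carries a -47.4 kcal/mol reaction energy between the separate, relaxed molecules of the two sides, in electronic energy at B3LYP-D3(BJ)/def2-SVP in the gas phase.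

I keep the structures and turn to the first single point. This single point yields a barrier of 20.4 kcal/mol above the separated molecules, in electronic energy at M06-2X/def2-TZVP//B3LYP-D3(BJ)/def2-SVP in the gas phase. With B3LYP-D3(BJ)/def2-SVP as the reference, M06-2X/def2-TZVP//B3LYP-D3(BJ)/def2-SVP gives a barrier, counted from the separated molecules, that is 6.5 kcal/mol higher, in electronic energy in the gas phase. For the whole step I write down a -46.6 kcal/mol reaction energy between the separate, relaxed molecules of the two sides, in electronic energy at M06-2X/def2-TZVP//B3LYP-D3(BJ)/def2-SVP in the gas phase.

One single point remains, again on the same structures. Here the saddle point stands at a barrier of 22.7 kcal/mol above the separated molecules, in electronic energy at ωB97X-D/def2-TZVP//B3LYP-D3(BJ)/def2-SVP in the gas phase. With B3LYP-D3(BJ)/def2-SVP as the reference, ωB97X-D/def2-TZVP//B3LYP-D3(BJ)/def2-SVP gives a barrier, counted from the separated molecules, that is 8.8 kcal/mol higher, in electronic energy in the gas phase. The step as a whole comes to a -47.9 kcal/mol reaction energy between the separate, relaxed molecules of the two sides, in electronic energy at ωB97X-D/def2-TZVP//B3LYP-D3(BJ)/def2-SVP in the gas phase.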